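The question is how high the barrier of this step stands, given that one saddle point can be quoted as several numbers. The reaction as drawn is `CO[C:2](=[CH2:5])[CH2:4][N:6]=[N+:8]=[N-:1]>>CO[C:2]([CH2:5][N:1]=[N+:8]=[N-:6])=[CH2:4]`. In the reactant, C2 bears a methoxy group and is joined by a double bond to the methylene end C5 and by a single bond to the second methylene carbon, C4. C4 carries the azide chain through N6, and N8 links N6 to the terminal nitrogen N1, which has no bond to carbon. In the product the same chain is bound to C5 through N1, and C4 is the methylene end of the double bond. Read from the two drawings, the bond N1-C5 forms and the bond N6-C4 breaks, while C4-C2 rises to a double bond and C2-C5 drops to a single bond. As drawn, from left to right, this step is a [3,3]-sigmatropic shift of an allylic azide (Winstein rearrangement). The molecules on the two sides of this step are the same, though atoms have changed places: the step is degenerate.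

What is open can be put as questions. How high is the saddle point above the reactant? How far does that figure move from one kind of energy to the next? From which point is the count made, and where does the step lead?

To answer them, unless something else is named, an energy here is an electronic energy at ωB97M-V/def2-TZVP on geometries from B3LYP-D3(BJ)/def2-SVP in the gas phase and a barrier is counted from the reactant at its lowest located minimum. The calculation places the saddle point at a barrier of 30.8 kcal/mol above the reactant at its lowest located minimum, in electronic energy at ωB97M-V/def2-TZVP//B3LYP-D3(BJ)/def2-SVP in the gas phase. The next kind of energy brings a barrier of 29.4 kcal/mol above the reactant at its lowest located minimum, in electronic energy with zero-point energy at ωB97M-V/def2-TZVP//B3LYP-D3(BJ)/def2-SVP in the gas phase. Then comes a barrier of 29.0 kcal/mol above the reactant at its lowest located minimum, in enthalpy at ωB97M-V/def2-TZVP//B3LYP-D3(BJ)/def2-SVP in the gas phase. Moving on, the step shows a barrier of 30.4 kcal/mol above the reactant at its lowest located minimum, in free energy (harmonic, 1 atm) at ωB97M-V/def2-TZVP//B3LYP-D3(BJ)/def2-SVP in the gas phase. A different treatment of the low modes brings a barrier of 30.0 kcal/mol above the reactant at its lowest located minimum, in free energy (low modes after Grimme, 1 atm) at ωB97M-V/def2-TZVP//B3LYP-D3(BJ)/def2-SVP in the gas phase.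

The standard state of a dissolved species fixes the concentration to which its free energy refers. Passing to that standard state, the harmonic treatment brings a barrier of 30.4 kcal/mol above the reactant at its lowest located minimum, in free energy (harmonic, 1 M) at ωB97M-V/def2-TZVP//B3LYP-D3(BJ)/def2-SVP in the gas phase. The treatment of the low modes on the same footing brings a barrier of 30.0 kcal/mol above the reactant at its lowest located minimum, in free energy (low modes after Grimme, 1 M) at ωB97M-V/def2-TZVP//B3LYP-D3(BJ)/def2-SVP in the gas phase.

The path itself begins at a minimum of its own. Counted from there, the step has a barrier of 30.3 kcal/mol above the minimum at the reactant end of the path, in electronic energy at ωB97M-V/def2-TZVP//B3LYP-D3(BJ)/def2-SVP in the gas phase.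

The step has a reaction energy that comes to 3.2 kcal/mol between the minima at the two ends of the path, in electronic energy at B3LYP-D3(BJ)/def2-SVP in the gas phase. The path has a reaction energy that comes to 3.5 kcal/mol between the minima at the two ends of the path, in electronic energy at ωB97M-V/def2-TZVP//B3LYP-D3(BJ)/def2-SVP in the gas phase.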